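`C[S:2]Cc1ccccc1.C[C:9](=[O:7])[O:3][OH:8]`

Look first at what sits on the reacting atoms. S2 carries a methyl group and a benzyl group. O8 is the end oxygen of the peroxide chain: it carries H8 and is bonded to O3. O3 is bonded to the carbonyl carbon C9, and C9 also holds the carbonyl oxygen O7 and a methyl group. Drawn out with labels, the step is `C[S:2]Cc1ccccc1.C[C:9](=[O:7])[O:3][OH:8]>>C[S@@:2](Cc1ccccc1)=[O:8].C[C:9]([OH:7])=[O:3]`. The step drawn here, read from left to right, is an oxidation of a sulfide or thiophene at sulfur by a peracid. The barrier is computed for the neutral sulfide and the neutral peracid in the gas phase, so it gives no rate, and this step alone does not show how a sulfide compares with its sulfoxide.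

Two bonds form and two break: S2-O8 and H8-O7 form, while O8-H8 and O8-O3 break. On the acid side, C9-O7 drops to a single bond and O3-C9 rises to a double bond.

The forecaster thought that this oxidation would go easily, and it expected no great climb with the proton relay built in. The forecaster pictured S2 moving onto O8 while O8-O3 stretched. It reasoned that the proton would answer the charge growing on the departing acetate oxygen, so O8-O3 should lead and O8-H8 should lag. The forecaster concluded that the path would run in two stages, with the heavy atoms moving and the proton relay coming afterwards. The forecaster judged that the transition state would be central, with S2-O8 partly made, O8-O3 partly stretched and the proton still on O8.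

Now to the calculation. What follows is electronic energy at B3LYP-D3(BJ)/def2-SVP in the gas phase, with each barrier counted from the complex of the two partners, wherever nothing else is named. By bond order is meant the Wiberg bond order in the IAO basis.

Watch S2-O8 and O8-O3 on the way up: 24% into the stretch of the path in which the bonds change, the electronic energy at B3LYP-D3(BJ)/def2-SVP in the gas phase stands at 11.8 kcal/mol above the complex of the two partners; S2-O8 is 2.29 Å long (bond order 0.30), H8-O7 is 1.73 Å long (0.11), O8-H8 is 0.99 Å long (0.75), O8-O3 is 1.70 Å long (0.65).

Where does the transition state lie? The transition state comes at 36% of the stretch of the path in which the bonds change. The blind forecast that the transition state would be central does not hold: judged by how far the bond changes have come at the transition state, 25% on average (under 40% early, over 60% late), the transition state is early; the per cent of the stretch says where it lies on the way, which is another measure.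

How high is the saddle point? Recomputed on the same geometry, the saddle point has a barrier of 21.0 kcal/mol at ωB97M-V/def2-TZVP//B3LYP-D3(BJ)/def2-SVP in the gas phase, in electronic energy, above the complex of the two partners. On the path itself the saddle point has a barrier of 12.7 kcal/mol at B3LYP-D3(BJ)/def2-SVP in the gas phase, in electronic energy, above the complex of the two partners. The blind forecast of 16.0 kcal/mol for the barrier in electronic energy above the complex of the two partners at B3LYP-D3(BJ)/def2-SVP in the gas phase proved 3.3 kcal/mol too high.

Do the bonds change together or one after the other? The blind forecast that the path would run in two stages does not hold: along the path the bonds change in one stage. Turning to the sequence on O8: the forecast that O8-O3 would change before O8-H8 along the path holds: along the path O8-O3 changes before O8-H8. O8-O3 has made half of its change by 39% of the stretch of the path in which the bonds change, and O8-H8 has made half of its change by 90% of that stretch. For the proton, along the path H8-O7 and O8-H8 change together.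

Now for H8, between O8 and O7: 99% into the stretch of the path in which the bonds change, the electronic energy at B3LYP-D3(BJ)/def2-SVP in the gas phase stands at 18.9 kcal/mol below the complex of the two partners; S2-O8 is 1.61 Å long (bond order 1.08), H8-O7 is 1.08 Å long (0.62), O8-H8 is 1.49 Å long (0.23), O8-O3 is 2.34 Å long (0.02). The point at 99% of that stretch is not the path's end: its energy stands 25.3 kcal/mol above the minimum at the product end of the path. Overall the step has a reaction energy of -44.2 kcal/mol at B3LYP-D3(BJ)/def2-SVP in the gas phase, in electronic energy, between the minima at the two ends of the path. Oxidised sulfur needs a larger basis than def2-SVP. On the same geometries the more reliable ωB97M-V/def2-TZVP gives this step a reaction energy of -53.4 kcal/mol.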